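How far along its path does the saddle point of this step lie, and how does that stand beside the other steps of its kind?

Start with the ring of atoms in which the bonds change, and read it off the reaction as drawn: `COC(=O)[C:4](C#N)=[N+:9]=[N-:2].N#C[C:3]#[CH:7]>>COC(=O)[C@@:4]1(C#N)[N:9]=[N:2][CH:7]=[C:3]1C#N`. At the saddle point the reacting atoms form a ring of five atoms, running from C4 to N9, on to N2, then C7, then C3, and back to C4.

The step drawn here, read from left to right, is a 1,3-dipolar cycloaddition of a diazo compound to an alkyne.

Take the two molecules one at a time. The diazo compound, `COC(=O)[C:4](C#N)=[N+:9]=[N-:2]`, holds the chain C4, N9, N2. C4 is joined to N9 by a double bond and N9 to N2 by another double bond, with a formal positive charge on N9 and a formal negative charge on N2. C4 carries two groups, a methyl ester group, attached through its carbonyl carbon, and a cyano group, and it has no hydrogen. The alkyne, `N#C[C:3]#[CH:7]`, has a triple bond between C3 and C7. C3 carries a cyano group and C7 carries a hydrogen, so the two ends of the triple bond differ as drawn.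

Now the account of the bonds. Two bonds form. C4-C3 is a new bond, joining the carbon of the diazo compound to the cyano-bearing carbon of the alkyne. N2-C7 is the other new bond, joining the terminal nitrogen to the hydrogen-bearing carbon. No bond breaks in this step, and the remaining changes are changes of order. C4-N9 drops to a single bond. C3-C7 is drawn as a triple bond in the alkyne and as a double bond in the product. N9-N2 is drawn as a double bond on both sides of the arrow, and the formal charges on N9 and N2 are absent from the product.

The product, `COC(=O)[C@@:4]1(C#N)[N:9]=[N:2][CH:7]=[C:3]1C#N`, contains a five-membered ring made of C4, N9, N2, C7 and C3. In it C4 has four single bonds: to N9, to C3, to the ester group and to the cyano group. C3 keeps its cyano group and C7 keeps its hydrogen. So the new bond C4-C3 links two carbons that each bear a cyano group, with the ester group also on C4, while the new bond N2-C7 links a nitrogen that carries no group to a carbon that carries a hydrogen.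

Counted from the complex of the two partners, the energies are electronic, at B3LYP-D3(BJ)/def2-SVP in the gas phase; how far a bond has come is measured by the share made of its change in Wiberg bond order from end to end of the path. This step's barrier is 22.7 kcal/mol and its reaction energy -29.5 kcal/mol. The saddle point has C4-C3 at 2.32 Å (bond order 0.26) and N2-C7 at 2.05 Å (bond order 0.38). There the two forming bonds have come 31% of their way on the mean; in its class, 233 steps computed alike, the median is 27% and eight of ten lie between 23% and 30%: this step lies at the upper edge of that span, within a point of its end. These steps split at their median reaction energy, -44.0 kcal/mol: the more downhill half has its saddle points at a median of 25%, the other half at 28%: in this class the bonds have come less far at the saddle points of the more downhill steps; this step is of the less downhill half. Beside two other classes computed alike, from the most downhill on, each with its median reaction energy and the median of how far the bonds have come at its saddle points: this step's own class, 233 steps: -44.0 kcal/mol, 27%; 657 steps of the kind a 1,3-dipolar cycloaddition of a diazo compound to an alkene: -23.3 kcal/mol, 34%; 210 steps of the kind an electrocyclic ring opening of a cyclobutene: -9.5 kcal/mol, 45%. Within 4 points of the median of this step's class: there lie eight of ten or more of its steps, and so much a next step of the class has to allow for; less far the more downhill that next step is. At the more reliable ωB97M-V/def2-TZVP the median reaction energy for the 1,3-dipolar cycloaddition of a diazo compound to an alkene would be about -31 kcal/mol in place of -23.3 kcal/mol.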